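`Cl[C:4]1=[CH:9][C:2](=[O:6])[C:8](=[O:1])[O:5]1>>Cl[C:4]([CH:9]=[C:2]=[O:6])=[O:5].[C-:8]#[O+:1]`

`c1ccc([C:4]2=[CH:9][C:2](=[O:6])[C:8](=[O:1])[O:5]2)cc1>>c1ccc([C:4]([CH:9]=[C:2]=[O:6])=[O:5])cc1.[C-:8]#[O+:1]`

Taken from left to right as drawn, each of the two reactions is a loss of carbon monoxide from a furan-2,3-dione to an alpha-oxoketene.

One group separates the two: the chloro member has a chlorine atom on C4, and the phenyl member has a phenyl ring on that same carbon, joined through one of its ring carbons. The left-hand side of each reaction is one molecule with a five-membered ring. The ring runs C4, C9, C2, C8, O5 and back to C4, with O6 as a carbonyl oxygen on C2, O1 as a carbonyl oxygen on C8, and a double bond between C4 and C9. The right-hand side of each is two molecules: carbon monoxide, made of C8 and O1, and an open chain in which C4 carries O5 as a carbonyl oxygen and is joined through C9 to the ketene unit of C2 and O6. Two ring bonds are gone, O5-C8 and C8-C2. The right-hand side joins no new pair of atoms. O5-C4 rises to a double bond, C2-C9 rises to a double bond, and C8-O1 rises to a triple bond, while C9-C4 drops to a single bond. On both sides the changed group sits on C4, an atom whose bonds to O5 and C9 change. That places it next to O5, which holds one of the two broken bonds, and C8 is one atom beyond O5.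

Gas phase and electronic energy are common to the four reaction energies; lower means more negative or less positive, and a lower member is named only where the two differ by more than 1.0 kcal/mol; the structures of reactants and products were optimised once, at B3LYP-D3(BJ)/def2-SVP, and both levels use them; a reaction energy is, for both members, the difference between the separate, relaxed molecules of the two sides, left-hand side subtracted from right-hand side.

The chloro member has a reaction energy of 7.3 kcal/mol at B3LYP-D3(BJ)/def2-SVP, the phenyl member one of 22.5 kcal/mol; the two differ by 15.2 kcal/mol, with the chloro member the lower.

At B3LYP-D3(BJ)/def2-TZVP, 1.2 kcal/mol is computed as the reaction energy of the chloro member, 16.1 kcal/mol as that of the phenyl member: a difference of 14.9 kcal/mol, and the chloro member lies lower.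

The difference, the phenyl member's reaction energy less the chloro member's, is what a formal exchange would cost or give: the phenyl member's reaction forwards together with the chloro member's backwards.

Putting B3LYP-D3(BJ)/def2-TZVP in place of B3LYP-D3(BJ)/def2-SVP shifts the chloro member's reaction energy by -6.1 kcal/mol and the phenyl member's by -6.4 kcal/mol: the difference goes from +15.2 kcal/mol to +14.9 kcal/mol, a change of 0.3 kcal/mol.

The count for this class covers 391 pairs built from 284 reactions: a pair's difference changes by a median of 0.3 kcal/mol, against 6.5 kcal/mol for a reaction energy alone, both as sizes; in eight pairs out of ten the change is 0.7 kcal/mol or less; 231 pairs can be ranked at B3LYP-D3(BJ)/def2-SVP, and at B3LYP-D3(BJ)/def2-TZVP the ranking is unchanged in 220, reversed in none and lost, as too close, in 11; the pairs counted for the class include this pair.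

In the case of one more pair from this class, estimate the difference at B3LYP-D3(BJ)/def2-TZVP by the one at B3LYP-D3(BJ)/def2-SVP; eight times out of ten the two lie within 0.7 kcal/mol; in 220 of the 231 ranked pairs the lower member stays the same; a difference changes by 0.3 kcal/mol in the median, a reaction energy on its own shifts by 6.5 kcal/mol: at least twice as much; agreement between the two settings is counted; the accuracy of either level is a separate matter.

This pair: a change of 0.3 kcal/mol in the difference, within the 0.7 kcal/mol that covers eight pairs in ten; and the chloro member keeps the lower reaction energy from B3LYP-D3(BJ)/def2-SVP to B3LYP-D3(BJ)/def2-TZVP.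

How often such an estimate holds was counted on some computed cases of the class; for further cases it may hold less often.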